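`C[O:2][CH2:9][C@@H:8]1C[O:6]1`

A methoxy group and an epoxide stand next to each other in the reactant, joined through the methylene carbon C9: `C[O:2][CH2:9][C@@H:8]1C[O:6]1>>C[O:2][CH:8]1C[O:6][CH2:9]1`. In this step two carbon-oxygen bonds form and two carbon-oxygen bonds break; the steps of its class, steps that start from one molecule, taken from two public data sets and computed anew, all share this pattern of bonds between the same elements. The class takes in which changing bonds share an atom and leaves out all else in a structure; in size the members go up to 9 non-hydrogen atoms.

What does each reacting atom carry at the start? O2 is the ether oxygen, bonded to the methyl carbon and to C9. C9 holds two hydrogens and is bonded to O2 and C8. C8 is a stereocentre of the three-membered ring, bearing one hydrogen and bonded to O6 and to the unlabelled ring methylene carbon. O6 is the ring oxygen, bonded to C8 and to that same methylene carbon.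

Which bonds change? C8-O6 breaks, which opens the epoxide, and C9-O2 breaks, which parts the methoxy group from C9. C8-O2 forms and C9-O6 forms.

What do the reacting atoms make at the saddle point? There C8, O2, C9 and O6 form a ring of four atoms.

What is new in the product? It is an oxetane, its new four-membered ring built from O6, C9, C8 and the unlabelled methylene carbon. C8 now bears the methoxy group and one hydrogen, and C9 is a ring methylene carbon.

Counted from the minimum at the reactant end of the path: electronic energies, gas phase, geometries from B3LYP-D3(BJ)/def2-SVP throughout.

The barrier of this step: 88.4 kcal/mol at M06-2X/def2-TZVP; 81.3 kcal/mol at ωB97M-V/def2-TZVP; the move, -7.1 kcal/mol. Its class, 127 steps computed alike, has a median of -5.4 kcal/mol for that change, with eight of ten from -6.3 kcal/mol to -3.8 kcal/mol: this step lies under the lower end of that span. What carries over to a next step computed alike is the barrier at M06-2X/def2-TZVP plus the class's median, with an allowance of 1.6 kcal/mol, as an estimate of the barrier at ωB97M-V/def2-TZVP: of the steps counted, eight of ten or more bear that out. Two distances for this step: 7.1 kcal/mol between its barriers at M06-2X/def2-TZVP and at ωB97M-V/def2-TZVP as they stand, 1.7 kcal/mol once the median is added (83.0 kcal/mol): the latter is outside the allowance. This step belongs to the 127 steps counted.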